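On seeing the structures, the forecaster thought of a formal insertion of one carbon atom into a carbon-carbon single bond. As drawn in `[C-:2]#[O+:8].C=[CH:6]/[C:9](C)=N\O>>C=[CH:6][C:2](=[O:8])/[C:9](C)=N\O`, C2 becomes bonded to both C9 and C6, and the link between those two atoms is lost. The forecaster reasoned that such an insertion should be very difficult, since the bond to be broken was thought to be strong. It reasoned further that overlap of the lone pair on C2 with a single bond would stay poor until the geometry was badly distorted. No relief from a ring was expected to help, so the forecaster expected a barrier beyond the reach of a thermal process.

On the geometry, the forecaster argued that C9 should be the more electrophilic end of the breaking bond, since it carries the oxime nitrogen. The carbon of the incoming molecule was therefore expected to engage C9 the more tightly. The forecaster thought that C6 could tolerate a longer contact to C2, in the mistaken belief that its developing character would be stabilised by conjugation with the terminal methylene; C6 is vinylic, so the σ orbital concerned is orthogonal to the alkene π bond. The forecaster assumed a reaction energy close to neutral, and it reasoned that the transition state should therefore be central.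

For the naming used below, partner A is `[C-:2]#[O+:8]`, which bears C2 and O8, and partner B is `C=[CH:6]/[C:9](C)=N\O`, which bears C6 and C9. The three atoms C2, C6 and C9 form a three-membered ring at the saddle point, with the changing bond C2-O8 outside it. The optimised saddle point has a single imaginary frequency of 680i cm-1. In that structure the contact on the oxime side appears as C2-C9 measuring 1.44 Å at the transition state. The forecast of 1.72 Å for C2-C9 was 0.28 Å too long. The product end offers a reference, with C2-C9 measuring 1.52 Å at the product end of the path. On the vinyl side, the optimised geometry has C2-C6 measuring 1.99 Å at the transition state. As to this second distance, the forecast of 2.05 Å for C2-C6 was 0.06 Å too long, which counts as a hit. The bond being given up is found as C9-C6 measuring 1.71 Å, against C9-C6 measuring 1.47 Å at the reactant end of the path.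

How far has each bond come at this point? As a matter of definition, by bond order is meant the Wiberg bond order in the IAO basis, by charge the IAO charge, at B3LYP-D3(BJ)/def2-SVP. On that scale, C2-C9 has covered 105% of the way to its product bond order at the transition state, while C2-C6 has covered 35% of the way to its product bond order. For the breaking bond, C9-C6 has covered 43% of the way to its product bond order. Over the set, on average the three forming and breaking bonds stand at 61% of their change in bond order. Regarding the place of the saddle point on the path, the blind forecast that the transition state would be central does not hold: the transition state is late.

The height of the barrier remains. As a convention, what follows is electronic energy at ωB97M-V/def2-TZVP on geometries from B3LYP-D3(BJ)/def2-SVP in the gas phase wherever nothing else is named, with each barrier counted from the separated molecules. A split of the energy is available at the level of the geometry: the 1.0 kcal/mol of electronic energy to distort partner A, the 55.3 kcal/mol of electronic energy to distort partner B and the electronic interaction energy of 17.2 kcal/mol between them add up to the barrier of 73.5 kcal/mol in electronic energy above the separated molecules at B3LYP-D3(BJ)/def2-SVP in the gas phase. The refined single-point energy yields a barrier of 80.3 kcal/mol in electronic energy above the separated molecules at ωB97M-V/def2-TZVP//B3LYP-D3(BJ)/def2-SVP in the gas phase. The blind forecast of 62.0 kcal/mol for the barrier in electronic energy above the separated molecules at ωB97M-V/def2-TZVP//B3LYP-D3(BJ)/def2-SVP in the gas phase was 18.3 kcal/mol too low.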